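Two bonds have to be made in `[N-:9]=[N+:6]=[O:5].CC(=O)N(C)[CH:3]=[CH2:8]>>CC(=O)N(C)[C@H:3]1[O:5][N:6]=[N:9][CH2:8]1`: O5-C3 and N9-C8. As drawn, from left to right, this step is a 1,3-dipolar cycloaddition of nitrous oxide to an alkene. The nitrous oxide is an open chain of three atoms, with a double bond drawn on each side of N6. N6 carries the formal positive charge, terminal N9 carries the formal negative charge, and O5 stands at the other end, with no formal charge. In the alkene, C8 is a methylene end with two hydrogens, and C3 carries one hydrogen and an amide nitrogen. That nitrogen also bears a methyl group and an acetyl group. The oxygen end of the chain joins the substituted carbon C3, and the nitrogen end joins the methylene carbon C8. In the same step, O5-N6 drops to a single bond and C3-C8 drops to a single bond. The product is a neutral ring of five atoms, closed by the two new bonds and free of formal charges. C3 now bears O5, the amide nitrogen and one hydrogen, and it is a stereocentre. Geometries from B3LYP-D3(BJ)/def2-SVP; on them electronic energies in the gas phase, barriers from the separated molecules. This step's barrier reads 30.0 kcal/mol at M06-2X/def2-TZVP and 27.2 kcal/mol at ωB97M-V/def2-TZVP, a move by -2.8 kcal/mol. The 284 steps of its class computed alike show -2.9 kcal/mol in the median for that change, eight of ten between -3.3 kcal/mol and -2.6 kcal/mol: this step lies inside that span. Take the barrier at M06-2X/def2-TZVP of a next step computed alike and add the median of its class; the barrier at ωB97M-V/def2-TZVP should lie within 0.4 kcal/mol of that: in the class itself that held for eight of ten or more of the steps. If nothing is added, this step's barrier at M06-2X/def2-TZVP is 2.8 kcal/mol off the one at ωB97M-V/def2-TZVP; with the median added the sum reads 27.1 kcal/mol and misses by 0.1 kcal/mol: within the allowance. The 284 steps counted include this step.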